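Let us begin with what hangs on the reacting carbons in the reaction we have drawn: `CS/[CH:6]=[CH:5]/[C:1](C)=[CH2:2].CC(=O)[C:4]#[CH:9]>>CS[C@@H:6]1[CH:5]=[C:1](C)[CH2:2][C:4](C(C)=O)=[CH:9]1`. A methylthio group sits on C6, at one end of the four-carbon chain C6, C5, C1, C2. A methyl group sits on C1, next to C2, and C2 is a bare methylene end. In the other molecule an acetyl group sits on C4, while C9 carries one hydrogen. Two bonds form, C2-C4 and C6-C9, and a ring of six carbons closes in the product. Around that ring, C5-C6 drops to a single bond, C2-C1 drops to a single bond, and C1-C5 rises to a double bond. We also see C4-C9 drawn triple in the alkyne and double in the product, with the acetyl group still on C4.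

As drawn, from left to right, this step is a Diels-Alder reaction with an alkyne as the dienophile.

Turning an acyl group about its bond to the alkyne carbon can give more than one saddle point, and only one of them is given here, so its barrier is not shown to be the lowest; in a check of twelve reactions of ester and ketone alkynes (b3lyp-d3bj with def2-svp, three starts each, one group turned) two or three were found, the next about as high as the lowest on ten.

What height and what energy release should we look for from the drawings alone? The forecaster reasoned that the methylthio and methyl groups would enrich the diene in electrons. It reasoned that the acetyl group would make the alkyne electron-poor. The forecaster argued that an alkyne should react somewhat less readily than an alkene, and that this strong pairing should make up for it. For the energy of the whole step, the forecaster thought that two pi bonds would be traded for two new sigma bonds. It expected an alkyne to release more energy than an alkene, and it expected some loss from the sulfur conjugation broken at C6.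

Before any energy goes on the board, we fix our terms: the level is ωB97M-V/def2-TZVP//B3LYP-D3(BJ)/def2-SVP in the gas phase, the energies are given in electronic energy and a barrier is counted from the separated molecules, unless something else is named. For the climb to the saddle point, whose reacting atoms form a ring of six, the calculation arrives at a barrier of 18.0 kcal/mol at ωB97M-V/def2-TZVP//B3LYP-D3(BJ)/def2-SVP in the gas phase, in electronic energy, above the separated molecules. The blind forecast of 18.0 kcal/mol for the barrier in electronic energy above the separated molecules at ωB97M-V/def2-TZVP//B3LYP-D3(BJ)/def2-SVP in the gas phase came out exactly right, which counts as a hit.

Now we ask where the count begins. The two partners can also sit together as a complex, and that minimum is a starting point of its own. Counting from there, we write down a barrier of 20.7 kcal/mol at ωB97M-V/def2-TZVP//B3LYP-D3(BJ)/def2-SVP in the gas phase, in electronic energy, above the complex of the two partners. The method that supplied the geometries offers the same comparison of the two zeros. Counted from the complex of the two partners the barrier in electronic energy at B3LYP-D3(BJ)/def2-SVP in the gas phase is 4.0 kcal/mol higher than counted from the separated molecules. One caution: in a basis of this size each partner borrows the other's basis functions once the two are close, which lowers the complex and the transition state by a few kcal/mol against the separated molecules (basis-set superposition).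

Next we hold the structures fixed and change only the method. Level after level on the same structures (the saddle point and the minima on both sides, from B3LYP-D3(BJ)/def2-SVP), the barrier in electronic energy above the separated molecules in the gas phase reads 11.9 kcal/mol at B3LYP-D3(BJ)/def2-SVP, 10.0 kcal/mol at PBE0-D3(BJ)/def2-SVP, 12.1 kcal/mol at PBE0-D3(BJ)/def2-TZVP, 16.4 kcal/mol at ωB97X-D/def2-SVP and 18.0 kcal/mol at ωB97M-V/def2-TZVP. We can take those values one at a time against the first. In electronic energy in the gas phase, the change from B3LYP-D3(BJ)/def2-SVP to PBE0-D3(BJ)/def2-SVP//B3LYP-D3(BJ)/def2-SVP lowers the barrier, counted from the separated molecules, by 1.9 kcal/mol. With the same functional in its second basis, in electronic energy in the gas phase, the change from B3LYP-D3(BJ)/def2-SVP to PBE0-D3(BJ)/def2-TZVP//B3LYP-D3(BJ)/def2-SVP moves the barrier, counted from the separated molecules, by 0.2 kcal/mol: the two values count as about the same. On the remaining comparison, in electronic energy in the gas phase, the change from B3LYP-D3(BJ)/def2-SVP to ωB97X-D/def2-SVP//B3LYP-D3(BJ)/def2-SVP raises the barrier, counted from the separated molecules, by 4.5 kcal/mol.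

Last we surround the molecules with a continuum, using two models for each of two solvents. Going from the gas phase to a conductor-like polarizable continuum model of acetonitrile at B3LYP-D3(BJ)/def2-SVP, in electronic energy, moves the barrier, counted from the separated molecules, by 1.0 kcal/mol: the two values count as about the same, and going from the gas phase to the SMD (solvation model based on density) continuum model of acetonitrile at B3LYP-D3(BJ)/def2-SVP, in electronic energy, moves the barrier, counted from the separated molecules, by 0.7 kcal/mol: the two values count as about the same. For the second solvent, going from the gas phase to a conductor-like polarizable continuum model of toluene at B3LYP-D3(BJ)/def2-SVP, in electronic energy, moves the barrier, counted from the separated molecules, by 0.5 kcal/mol: the two values count as about the same, and going from the gas phase to the SMD (solvation model based on density) continuum model of toluene at B3LYP-D3(BJ)/def2-SVP, in electronic energy, moves the barrier, counted from the separated molecules, by 0.4 kcal/mol: the two values count as about the same.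

Where does the step lead? The path ends with a -62.8 kcal/mol reaction energy at ωB97M-V/def2-TZVP//B3LYP-D3(BJ)/def2-SVP in the gas phase, in electronic energy, between the minima at the two ends of the path. The geometry's method gives a -64.6 kcal/mol reaction energy at B3LYP-D3(BJ)/def2-SVP in the gas phase, in electronic energy, between the minima at the two ends of the path. The calculation also holds a -70.4 kcal/mol reaction energy at ωB97M-V/def2-TZVP//B3LYP-D3(BJ)/def2-SVP in the gas phase, in electronic energy, between the separate, relaxed molecules of the two sides. The blind forecast of -45.0 kcal/mol for the reaction energy in electronic energy between the separate, relaxed molecules of the two sides at ωB97M-V/def2-TZVP//B3LYP-D3(BJ)/def2-SVP in the gas phase came out 25.4 kcal/mol too high.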